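`CC(=O)OC[C:6]1=[C:7](C(F)(F)F)[C@H:2]2CC[C@@H:1]1[C:3]2=[O:9]>>CC(=O)OC[C:6]1=[CH:1]CC[CH:2]=[C:7]1C(F)(F)F.[C-:3]#[O+:9]`

`COC(=O)[C:6]1=[C:7](C(F)(F)F)[C@@H:2]2CC[C@H:1]1[C:3]2=[O:9]>>COC(=O)[C:6]1=[CH:1]CC[CH:2]=[C:7]1C(F)(F)F.[C-:3]#[O+:9]`

Read from left to right, both reactions drawn here are of one class: each is a cheletropic loss of carbon monoxide from a cyclic ketone to a diene.

The one change: C6 carries an acetoxymethyl group in the acetoxymethyl member and a methoxycarbonyl group in the methoxycarbonyl member. The acetoxymethyl group is bound to C6 through its methylene carbon, which holds an oxygen bearing an acetyl group. The methoxycarbonyl group is bound to C6 through its ester carbonyl carbon, which holds a methoxy oxygen. The rest of the drawing is shared. Each reactant is a bridged bicyclic ketone: a six-membered carbon ring runs through C1, C6, C7, C2 and two methylene carbons, and the carbonyl carbon C3, with O9 on it, spans C1 and C2 as a one-atom bridge. C6 and C7 share the ring double bond, and C7 bears a trifluoromethyl group. In both members two bonds break, C2-C3 and C1-C3, and none forms. C2-C7 rises to a double bond, C6-C1 rises to a double bond, C3-O9 rises to a triple bond, and C7-C6 drops to a single bond. The changed group sits on C6, which has no bond to C3 and stands next to C1, an atom that breaks away from C3. Each member gives carbon monoxide, made up of C3 and O9, and a cyclohexadiene with its double bonds at C6-C1 and C2-C7, the changed group on C6 and the trifluoromethyl group on C7.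

Which barrier is the lower is said only for gaps over 1.0 kcal/mol; every barrier below is an electronic energy at B3LYP-D3(BJ)/def2-SVP; the zero of both barriers is the reactant at its lowest located minimum; both media use one set of geometries, optimised in the gas phase.

In the gas phase the barrier is 34.8 kcal/mol for the acetoxymethyl member and 32.2 kcal/mol for the methoxycarbonyl member: the two lie 2.6 kcal/mol apart, and the methoxycarbonyl member has the lower barrier.

In a conductor-like polarizable continuum model of toluene the calculation gives 35.4 kcal/mol for the acetoxymethyl member and 32.9 kcal/mol for the methoxycarbonyl member; the gap is 2.5 kcal/mol, and the lower barrier is the methoxycarbonyl member's.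

The acetoxymethyl member's barrier moves by +0.6 kcal/mol from the gas phase to the conductor-like model of toluene, the methoxycarbonyl member's by +0.7 kcal/mol; the gap, the methoxycarbonyl member's barrier less the acetoxymethyl member's, goes from -2.6 kcal/mol to -2.5 kcal/mol: a move of 0.1 kcal/mol.

Across 320 counted pairs of 264 reactions in this class, a single barrier moves by a median of 1.1 kcal/mol, the gap of a pair by a median of 0.1 kcal/mol, signs left aside; eight of ten gaps stay within 0.3 kcal/mol; of the 131 pairs with a called gap in the gas phase the order is the same in the conductor-like model of toluene for 122, the other way round for none and too close to call for 9; the class's count takes in this pair too.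

When a further pair of the class is taken up, the estimate of the gap in the conductor-like model of toluene is the gap in the gas phase, to within 0.3 kcal/mol in eight cases of ten; against a gap's 0.1 kcal/mol, a barrier's own median move is 1.1 kcal/mol: twice as much or more; these numbers are on the change of medium alone, not on how true the continuum model is.

The gap of this pair moves by 0.1 kcal/mol, which lies within the 0.3 kcal/mol that covers eight cases of ten; the order of the two holds, with the methoxycarbonyl member the lower in the gas phase as in the conductor-like model of toluene.

How often such an estimate holds was counted on some computed cases of the class; for further cases it may hold less often.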